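Two bonds have to be dealt with in `C/[C:5]([CH3:8])=[C:7](\c1cc(F)cc(F)c1)[CH:3]=[O:1]>>C[C:5](=[CH2:8])/[C:7](c1cc(F)cc(F)c1)=[CH:3]\[OH:1]`: H8-O1 has to form and H8-C8 has to break. Read the drawing from the left. H8 sits on the methyl carbon C8, and O1 is the carbonyl oxygen on C3. C5 carries C8 and a second methyl group, C7 carries the difluorophenyl ring, and a double bond joins C5 and C7. On the right, the former H8 sits on O1 and the double bonds have moved along the chain. C8-C5 rises to a double bond, C5-C7 drops to a single bond, C7-C3 rises to a double bond and C3-O1 drops to a single bond. The step drawn here, read from left to right, is a [1,5] sigmatropic shift of hydrogen from a methyl group, cis to the carbonyl group, to the oxygen of an enone or enal, giving a dienol.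

The structures come from B3LYP-D3(BJ)/def2-SVP: the saddle point and the minima on both sides were optimised there, and every other level below is a single point on those structures. A synthetic chemist wants a price for this move and wants to know how much that price depends on the method. How high is the barrier? What does each further level give for the barrier and for the reaction energy?

For the energies, the level is B3LYP-D3(BJ)/def2-SVP in the gas phase and the energies are given in electronic energy, unless something else is named; a barrier is counted from the reactant at its lowest located minimum. Start with the level that found the structures. The trip of H8 from C8 to O1 costs a barrier in electronic energy above the reactant at its lowest located minimum at B3LYP-D3(BJ)/def2-SVP in the gas phase that comes to 25.2 kcal/mol. For the whole step, the calculation has a 7.6 kcal/mol reaction energy in electronic energy between the reactant and the product, each at its lowest located minimum at B3LYP-D3(BJ)/def2-SVP in the gas phase.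

The first single point changes the basis set alone and stands at B3LYP-D3(BJ)/def2-TZVP. The move of H8 now comes out with a barrier in electronic energy above the reactant at its lowest located minimum at B3LYP-D3(BJ)/def2-TZVP//B3LYP-D3(BJ)/def2-SVP in the gas phase that comes to 26.4 kcal/mol. The two ends of the step come with a 6.7 kcal/mol reaction energy in electronic energy between the reactant and the product, each at its lowest located minimum at B3LYP-D3(BJ)/def2-TZVP//B3LYP-D3(BJ)/def2-SVP in the gas phase. Set against B3LYP-D3(BJ)/def2-SVP, B3LYP-D3(BJ)/def2-TZVP//B3LYP-D3(BJ)/def2-SVP raises the barrier, counted from the reactant at its lowest located minimum, by 1.2 kcal/mol, both in electronic energy in the gas phase.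

Now a second functional, starting from the basis set of the optimisation: PBE0-D3(BJ)/def2-SVP. Here the saddle point stands at a barrier in electronic energy above the reactant at its lowest located minimum at PBE0-D3(BJ)/def2-SVP//B3LYP-D3(BJ)/def2-SVP in the gas phase that comes to 23.5 kcal/mol. The product side has a 7.0 kcal/mol reaction energy in electronic energy between the reactant and the product, each at its lowest located minimum at PBE0-D3(BJ)/def2-SVP//B3LYP-D3(BJ)/def2-SVP in the gas phase. Set against B3LYP-D3(BJ)/def2-SVP, PBE0-D3(BJ)/def2-SVP//B3LYP-D3(BJ)/def2-SVP lowers the barrier, counted from the reactant at its lowest located minimum, by 1.7 kcal/mol, both in electronic energy in the gas phase.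

Then the basis set changes once more: PBE0-D3(BJ)/def2-TZVP. This single point yields a barrier in electronic energy above the reactant at its lowest located minimum at PBE0-D3(BJ)/def2-TZVP//B3LYP-D3(BJ)/def2-SVP in the gas phase that comes to 24.1 kcal/mol. For the step as a whole there is a 5.9 kcal/mol reaction energy in electronic energy between the reactant and the product, each at its lowest located minimum at PBE0-D3(BJ)/def2-TZVP//B3LYP-D3(BJ)/def2-SVP in the gas phase. Set against B3LYP-D3(BJ)/def2-SVP, PBE0-D3(BJ)/def2-TZVP//B3LYP-D3(BJ)/def2-SVP lowers the barrier, counted from the reactant at its lowest located minimum, by 1.1 kcal/mol, both in electronic energy in the gas phase.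

One level remains, and it differs from the others in both its functional and its basis set. The same hydrogen transfer from C8 to O1 here has a barrier in electronic energy above the reactant at its lowest located minimum at ωB97X-D/6-311+G(d,p)//B3LYP-D3(BJ)/def2-SVP in the gas phase that comes to 28.9 kcal/mol. Reactant and product stand apart by a 7.4 kcal/mol reaction energy in electronic energy between the reactant and the product, each at its lowest located minimum at ωB97X-D/6-311+G(d,p)//B3LYP-D3(BJ)/def2-SVP in the gas phase. Set against B3LYP-D3(BJ)/def2-SVP, ωB97X-D/6-311+G(d,p)//B3LYP-D3(BJ)/def2-SVP raises the barrier, counted from the reactant at its lowest located minimum, by 3.7 kcal/mol, both in electronic energy in the gas phase.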